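Which bonds change in the step `CC(C)Oc1cccc[c:3]1-[c:7]1[n:9][o:5][c:4](=O)[o:6]1>>CC(C)Oc1cccc[c:3]1[N:9]=[C:7]=[O:6].O=[C:4]=[O:5]`, and how high is its barrier? As drawn, from left to right, this step is a loss of carbon dioxide from a dioxazolone to an isocyanate (the Lossen type). One bond forms and three break: C3-N9 forms, whereas C3-C7, N9-O5 and C4-O6 break. C7-O6 rises to a double bond, and O5-C4 rises to a double bond.

The reactant is one molecule with two rings, joined by C3-C7. One ring is a benzene ring, and C3 is one of its carbons. The ring carbon next to C3 carries an isopropoxy group through the ether oxygen, which places that group ortho to C3. The other ring is the five-membered dioxazolone, whose atoms run C7, N9, O5, C4, O6 and back to C7. Within it, C7 bears the benzene ring and is bonded to both N9 and O6. N9 carries no substituent, and its two ring neighbours are C7 and O5. O5 links N9 to C4. C4 stands between the two ring oxygens, O5 and O6, and carries a carbonyl oxygen outside the ring. The isopropoxy group is the one substituent on the benzene ring, and it sits on a carbon beside the reacting atoms.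

Two molecules stand on the right. In the isocyanate `CC(C)Oc1cccc[c:3]1[N:9]=[C:7]=[O:6]`, the new C3-N9 bond places nitrogen directly on the benzene ring, N9 bears C3 and C7, and C7 bears N9 and O6 through two double bonds. In carbon dioxide `O=[C:4]=[O:5]`, C4 bears O5 and the carbonyl oxygen, each through a double bond.

Electronic energies in the gas phase, barriers from the reactant at its lowest located minimum; both levels on geometries from B3LYP-D3(BJ)/def2-SVP. Between B3LYP-D3(BJ)/def2-SVP and ωB97M-V/def2-TZVP this step's barrier moves by +3.1 kcal/mol: from 39.0 kcal/mol to 42.1 kcal/mol. Of its class 132 steps are computed alike: for them that move has a median of +3.4 kcal/mol, and eight of ten lie between +2.7 kcal/mol and +4.7 kcal/mol: this step lies inside that span. Add the class's median to a barrier at B3LYP-D3(BJ)/def2-SVP: in eight of ten or more of these steps the sum lay within 1.3 kcal/mol of the barrier at ωB97M-V/def2-TZVP; on a next step of the class allow for as much. For this step too the sum came within the allowance: 42.4 kcal/mol, 0.3 kcal/mol from its barrier at ωB97M-V/def2-TZVP.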